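On the left of `C/[N:6]=[CH:5]/[O:8][C:9](=O)c1ccc(Br)cc1>>C[N:6]([CH:5]=[O:8])[C:9](=O)c1ccc(Br)cc1`, N6 carries a methyl group and is joined by a double bond to C5, a carbon that bears one hydrogen. The other substituent on C5 is O8, and O8 is joined to C9, the carbonyl carbon of an acyl group with a para-bromophenyl ring on it. The step drawn here, read from left to right, is a Mumm rearrangement. Neither molecule carries a formal charge. The reacting atoms form an open chain as drawn, with C5 and O8 standing between N6 and C9. C9 is the atom that changes partner: N6-C9 forms and O8-C9 breaks. At the other two links of that chain, C5-N6 drops to a single bond and C5-O8 rises to a double bond. In the product `C[N:6]([CH:5]=[O:8])[C:9](=O)c1ccc(Br)cc1`, N6 bears three carbon groups: the methyl group, C5 and C9. C5, with its hydrogen, is now a formyl carbon with O8 as its carbonyl oxygen, and C9 is now an amide carbonyl carbon.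

The two barriers are taken from the reactant at its lowest located minimum; one level serves throughout, B3LYP-D3(BJ)/def2-SVP in the gas phase, for geometries and harmonic frequencies too; in this class one molecule passes through the saddle point. No vibration is ever at rest; what all of them keep at absolute zero is the zero-point energy, and its change enters the barrier. The correction of -0.8 kcal/mol carries this step's electronic barrier, 22.7 kcal/mol, to the barrier with zero-point energy, 21.9 kcal/mol. Over 155 counted steps of the class: a median correction of -0.8 kcal/mol, -1.1 kcal/mol to -0.6 kcal/mol for four in five; this step's correction lies inside that range. With only the electronic barrier of a further step in hand: take off 0.8 kcal/mol, keep 0.3 kcal/mol as margin; at least four of five counted steps lay inside. Here: 22.7 kcal/mol less 0.8 kcal/mol leaves 21.9 kcal/mol, against 21.9 kcal/mol computed: 0.0 kcal/mol apart, inside the margin.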